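Which groups sit on the reacting atoms in `CC(=O)[C:7]#[N+:5][N-:9]C.C[C:8]#[C:1]C(F)(F)F>>CC(=O)[c:7]1[n:5][n:9](C)[c:8](C)[c:1]1C(F)(F)F`?

The step drawn here, read from left to right, is a 1,3-dipolar cycloaddition of a nitrile imine to an alkyne.

What does the nitrile imine `C[N-:9][N+:5]#[C:7]C(C)=O` bring? Its reacting chain runs C7, N5, N9. C7 carries an acetyl group and is triply bonded to N5, which bears the positive formal charge. N9 bears the negative formal charge and a methyl group.

What does the alkyne `C[C:8]#[C:1]C(F)(F)F` bring? A triple bond joins C8 and C1. C8 carries a methyl group, and C1 carries a trifluoromethyl group.

Which end meets which? Two new bonds form: C7-C1 joins the carbon with the acetyl group to the carbon with the trifluoromethyl group, and N9-C8 joins the nitrogen with its methyl group to the carbon with its methyl group.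

What becomes of the two triple bonds? C7-N5 and C1-C8, each triple as drawn in the reactants, are ring bonds in the product `CC(=O)[c:7]1[n:5][n:9](C)[c:8](C)[c:1]1C(F)(F)F`. This product has a five-membered ring in which N5 and N9 are neighbours, and neither nitrogen carries a formal charge as drawn.

Barriers are heights above the separated molecules; no structure was relaxed in a solvent model: each such model acts on the gas-phase geometries as they are; the level is B3LYP-D3(BJ)/def2-SVP throughout, and the kind of energy is electronic. This step has a barrier of 2.9 kcal/mol in the gas phase and one of 4.9 kcal/mol in a conductor-like polarizable continuum model of acetonitrile, a shift of +2.0 kcal/mol with the change of medium. Looking at all 341 counted steps of this class, this change of medium moves the barrier by +2.1 kcal/mol in the median; +1.3 kcal/mol to +3.1 kcal/mol covers eight of ten steps; this step, itself counted, lies within that span. With a further step of the class in view, the barrier in the gas phase plus 2.1 kcal/mol serves as the estimate of the one in the conductor-like model of acetonitrile; that estimate has a margin of 1.0 kcal/mol, the span's greatest distance from the median; the margin is on the shift alone, not on how true the continuum model is. Taking this step as the case, 2.9 kcal/mol plus 2.1 kcal/mol is 5.0 kcal/mol; in the conductor-like model of acetonitrile the calculation finds 4.9 kcal/mol; the gap, 0.1 kcal/mol, lies inside the margin; with nothing added the gap would be 2.0 kcal/mol.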